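`CC[C@@H:8](C)[c:6]1[n:7][o:1][c:9](=O)[o:5]1`

A: On the ring carbon C6 sits C8, which bears a methyl group, an ethyl group and a hydrogen. C6 is also bonded to N7 and O5, N7 is bonded to O1, and both O1 and O5 are bonded to C9, which carries a carbonyl oxygen outside the ring. The reactant is a five-membered ring.

B: Draw the step for me.

A: `CC[C@@H:8](C)[c:6]1[n:7][o:1][c:9](=O)[o:5]1>>CC[C@@H:8](C)[N:7]=[C:6]=[O:5].O=[C:9]=[O:1]`

As drawn, from left to right, this step is a loss of carbon dioxide from a dioxazolone to an isocyanate (the Lossen type).

B: Which bonds are involved?

A: C8-N7 forms, while C8-C6, N7-O1 and C9-O5 break.

B: What would one expect from these structures alone?

A: The forecaster reasoned that N7-O1 would be the weakest link. It expected the loosening of that bond to leave N7 short of electrons. It pictured C8 sliding from C6 to N7 in the same motion. The forecaster expected C9-O5 to have no reason to break early. It expected C8-C6 to change before C9-O5. It pictured two stages, with N7-O1 rupture coupled to the shift of C8, then loss of carbon dioxide past the transition state. It judged that the transition state would be central. It reasoned that a weak N7-O1 and two stable products would ease the climb, but that three breaking bonds would still cost energy.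

B: Now to the calculation. On what footing do its numbers stand?

A: Here the level is B3LYP-D3(BJ)/def2-SVP in the gas phase and the energies are given in electronic energy, unless something else is named; a barrier is counted from the minimum at the reactant end of the path. Further, by bond order is meant the Wiberg bond order in the IAO basis.

B: Where do C8-N7 and the three breaking bonds stand on the reactant side of the climb?

A: 1% into the stretch of the path in which the bonds change, the electronic energy at B3LYP-D3(BJ)/def2-SVP in the gas phase stands at 6.0 kcal/mol above the minimum at the reactant end of the path; C8-N7 is 2.42 Å long (bond order 0.01), C8-C6 is 1.52 Å long (0.98), N7-O1 is 1.47 Å long (0.94), C9-O5 is 1.52 Å long (0.82).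

B: Where does the transition state lie?

A: The transition state lies at 36% of the stretch of the path in which the bonds change. The blind forecast that the transition state would be central holds: judged by how far the bond changes have come at the transition state, 45% on average (under 40% early, over 60% late), the transition state is central; the per cent of the stretch says where it lies on the way, which is another measure.

B: How do the ring bonds compare with C8-C6 at that point?

A: N7-O1 is further along than C8-C6 at the transition state, and C9-O5 is further along than C8-C6 at the transition state.

B: How high is the climb to that saddle point?

A: The calculation gives a barrier in electronic energy above the minimum at the reactant end of the path at ωB97M-V/def2-TZVP//B3LYP-D3(BJ)/def2-SVP in the gas phase that comes to 40.9 kcal/mol. Beside it stands a barrier in electronic energy above the minimum at the reactant end of the path at B3LYP-D3(BJ)/def2-SVP in the gas phase that comes to 36.8 kcal/mol. The blind forecast of 36.0 kcal/mol for the barrier in electronic energy above the minimum at the reactant end of the path at B3LYP-D3(BJ)/def2-SVP in the gas phase came out 0.8 kcal/mol too low, which counts as a hit.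

B: Do the bonds change together or one after the other?

A: Along the path C9-O5 changes before C8-N7, and along the path N7-O1 changes before C8-C6. The blind forecast that C8-C6 would change before C9-O5 along the path does not hold: along the path C8-C6 lags behind C9-O5. As to the shape of the path, the forecast that the path would run in two stages does not hold: the path runs in one stage.

B: Where along the path does each bond reach its midpoint?

A: For the ring bonds, C9-O5 is half changed at 18% of the stretch of the path in which the bonds change, and N7-O1 is half changed at 29% of that stretch. For the two bonds at C8, C8-C6 is half changed at 56% of that stretch, and C8-N7 is half changed at 66% of that stretch.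

B: Where do C8-N7 and C8-C6 stand toward the product side?

A: 98% into the stretch of the path in which the bonds change, the electronic energy at B3LYP-D3(BJ)/def2-SVP in the gas phase stands at 16.7 kcal/mol below the minimum at the reactant end of the path; C8-N7 is 1.56 Å long (bond order 0.83), C8-C6 is 2.09 Å long (0.07), N7-O1 is 2.85 Å long (0.00), C9-O5 is 2.54 Å long (0.01). At 98% of that stretch the path is not yet at its end: the energy there lies 28.4 kcal/mol above the minimum at the product end of the path. The path has a reaction energy of -45.1 kcal/mol in electronic energy between the minima at the two ends of the path at B3LYP-D3(BJ)/def2-SVP in the gas phase.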